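I start with the drawing: `CC[C:3]1=[CH:4][CH2:8][N:7]1C(C)=O>>CC/[C:3]([CH:4]=[CH2:8])=[N:7]\C(C)=O`. An ethyl group sits on C3. An acetyl group sits on N7. C4 carries one hydrogen and C8 carries two. The reactant holds a four-membered ring with one nitrogen in it. In the ring, C3-C4 is drawn double and N7-C3 is drawn single.

Now I compare the two sides. N7-C8 breaks. N7-C3 rises to a double bond. C4-C8 rises to a double bond. C3-C4 drops to a single bond. The ethyl group stays on C3 and the acetyl group stays on N7. As drawn, from left to right, this step is a ring opening of N-acyl-2-azetines to N-acyl-1-azadienes.

So I have one saddle point between two ends. How high is it? Which kind of energy do I quote? From which zero do I count? I take these in turn and settle each one before I move on.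

What follows is electronic energy at ωB97M-V/def2-TZVP on geometries from B3LYP-D3(BJ)/def2-SVP in the gas phase wherever nothing else is named, with each barrier counted from the reactant at its lowest located minimum. On that footing, I write down a barrier of 37.5 kcal/mol in electronic energy above the reactant at its lowest located minimum at ωB97M-V/def2-TZVP//B3LYP-D3(BJ)/def2-SVP in the gas phase. This is my reference number.

Now the kind of energy, one at a time. I add the zero-point term and record a barrier of 35.4 kcal/mol in electronic energy with zero-point energy above the reactant at its lowest located minimum at ωB97M-V/def2-TZVP//B3LYP-D3(BJ)/def2-SVP in the gas phase. Enthalpy comes next, and I note a barrier of 35.5 kcal/mol in enthalpy above the reactant at its lowest located minimum at ωB97M-V/def2-TZVP//B3LYP-D3(BJ)/def2-SVP in the gas phase. For free energy, I write a barrier of 34.9 kcal/mol in free energy (harmonic, 1 atm) above the reactant at its lowest located minimum at ωB97M-V/def2-TZVP//B3LYP-D3(BJ)/def2-SVP in the gas phase. Then I turn to the low modes and take a barrier of 35.3 kcal/mol in free energy (low modes after Grimme, 1 atm) above the reactant at its lowest located minimum at ωB97M-V/def2-TZVP//B3LYP-D3(BJ)/def2-SVP in the gas phase.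

One choice remains. The standard state of a free energy is the reference concentration of the dissolved species, or the reference pressure of a gas, to which that free energy is referred. I change that reference for the harmonic treatment and get a barrier of 34.9 kcal/mol in free energy (harmonic, 1 M) above the reactant at its lowest located minimum at ωB97M-V/def2-TZVP//B3LYP-D3(BJ)/def2-SVP in the gas phase. I do the same for the low-mode treatment and get a barrier of 35.3 kcal/mol in free energy (low modes after Grimme, 1 M) above the reactant at its lowest located minimum at ωB97M-V/def2-TZVP//B3LYP-D3(BJ)/def2-SVP in the gas phase.

Now the zero. The minimum at the reactant end of the path is a starting point of its own. Counting from it, I write a barrier of 37.3 kcal/mol in electronic energy above the minimum at the reactant end of the path at ωB97M-V/def2-TZVP//B3LYP-D3(BJ)/def2-SVP in the gas phase.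

One question is left: where does the step lead? The step shows a -5.8 kcal/mol reaction energy in electronic energy between the minima at the two ends of the path at B3LYP-D3(BJ)/def2-SVP in the gas phase. The step has a -5.3 kcal/mol reaction energy in electronic energy between the minima at the two ends of the path at ωB97M-V/def2-TZVP//B3LYP-D3(BJ)/def2-SVP in the gas phase.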